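`C1CCC([C@@H:3]([CH:1]=[CH2:2])[S:9][C:4]#[N:5])C1>>C1CCC(/[CH:3]=[CH:1]/[CH2:2][N:5]=[C:4]=[S:9])C1`

`COC(OC)[C@@H:3]([CH:1]=[CH2:2])[S:9][C:4]#[N:5]>>COC(OC)/[CH:3]=[CH:1]/[CH2:2][N:5]=[C:4]=[S:9]`

Taken from left to right as drawn, the one reaction is a [3,3]-sigmatropic rearrangement of an allylic cyanate or thiocyanate to an isocyanate or isothiocyanate and so is the other.

Same in both: the reacting chain, its atom labels and the bonds that change. Left-hand side: an allylic thiocyanate. S9 is bonded to C3 and C4, C4 is triple-bonded to N5, and C3 carries the vinyl unit C1-C2. Right-hand side: an allylic isothiocyanate. The carbon chain ends at C2, which is bonded to N5, and C4 stands between N5 and S9 with a double bond to each.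

Both reactions, once: N5-C2 forms and S9-C3 breaks. C3-C1 rises to a double bond, and C1-C2 drops to a single bond. C4-S9 rises to a double bond, and N5-C4 drops to a double bond. The stereocentre drawn at C3 on the left is gone on the right, where the C3-C1 double bond is drawn trans.

The one changed group: the cyclopentyl member has a five-membered carbon ring, joined through one ring carbon, and the dimethoxymethyl member has one carbon carrying two methoxy groups and a hydrogen. On the left, this group sits directly on C3, an atom whose bonds change, and S9 is its neighbour across C3. On the right, it sits on C3 of the new double bond, with C3, C1 and C2 between it and N5.

Right-hand side less left-hand side, taken between the reactant and the product, each at its lowest located minimum: that is either member's reaction energy; the level B3LYP-D3(BJ)/def2-SVP and electronic energy are common to the four reaction energies; the structures of reactants and products were optimised once, in the gas phase, and both media use them; which member has the lower, that is the more negative, reaction energy is said only for differences above 1.0 kcal/mol.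

The cyclopentyl member's reaction energy in the gas phase amounts to -12.3 kcal/mol, the dimethoxymethyl member's to -13.1 kcal/mol: a difference of 0.8 kcal/mol, too close to call.

For the reaction energy in a conductor-like polarizable continuum model of acetonitrile the calculation returns -10.1 kcal/mol for the cyclopentyl member and -11.4 kcal/mol for the dimethoxymethyl member: a difference of 1.3 kcal/mol, and the dimethoxymethyl member lies lower.

Run the dimethoxymethyl member's reaction forwards and the cyclopentyl member's backwards, on paper: the energy of that exchange is the dimethoxymethyl member's reaction energy less the cyclopentyl member's.

The cyclopentyl member's reaction energy shifts by +2.2 kcal/mol between the gas phase and the conductor-like model of acetonitrile; the dimethoxymethyl member's shifts by +1.7 kcal/mol; the difference reads -0.8 kcal/mol in the gas phase and -1.3 kcal/mol in the conductor-like model of acetonitrile and so changes by 0.5 kcal/mol.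

For 205 pairs from 147 reactions of the class, a reaction energy shifts by 2.8 kcal/mol in the median, a difference by 0.5 kcal/mol (sizes only); eight in ten differences change by 1.0 kcal/mol at most; 151 pairs can be ranked in the gas phase, and in the conductor-like model of acetonitrile the ranking is unchanged in 136, reversed in none and lost, as too close, in 15; this pair was itself counted.

On a further pair from this class, the difference in the gas phase is kept as the estimate in the conductor-like model of acetonitrile, with 1.0 kcal/mol either way covering eight cases out of ten; in 136 of the 151 ranked pairs the lower member stays the same; the 0.5 kcal/mol of a difference compares with 2.8 kcal/mol for a reaction energy on its own: at least double; the counts compare one setting with the other and give no verdict on the continuum model.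

Carried over unchanged, this pair's difference would be off by 0.5 kcal/mol, within the 1.0 kcal/mol allowed; no ranking can be given in the gas phase; in the conductor-like model of acetonitrile the dimethoxymethyl member is the lower.

How often such an estimate holds was counted on some computed cases of the class; for further cases it may hold less often.

B3LYP-D3(BJ)/def2-SVP puts the gas-phase reaction energies too low: on the same geometries ωB97M-V/def2-TZVP gives -4.4 kcal/mol for the cyclopentyl member and -5.6 kcal/mol for the dimethoxymethyl member.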